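Notes to self, groups at the reacting atoms, read off the drawing: `C[C:1](=O)[N:6](C)/[C:2](C)=[N:5]/c1ccoc1>>C[C:1](=O)[N:5](c1ccoc1)/[C:2](C)=[N:6]/C`. The step drawn here, read from left to right, is a 1,3-shift of an acyl group between the two nitrogens of an amidine.

The centre of the amidine is C2, bonded to both nitrogens and carrying a methyl group. In the reactant, C2 and N5 share the double bond, and N6-C2 is a single bond. N6 has three neighbours: C2, a methyl group and the acetyl carbon C1. C1 is a carbonyl carbon whose other two substituents are its oxygen and its own methyl group. N5 has two neighbours: C2 and a carbon of a furan ring. The furan is a five-membered ring of four carbons and one oxygen, and the carbon that carries the amidine is not one of the two carbons bonded to the ring oxygen. So the reactant has three methyl groups, one each on C1, C2 and N6, and neither nitrogen bears a hydrogen. Neither side of the reaction carries a formal charge.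

Now trace the chain from C1 through N6 and C2 to N5. The acetyl carbon stands at one end, N5 stands at the other, and two atoms lie between them. Four bonds change. C1-N5 forms. C1-N6 breaks. N6-C2 rises to a double bond. C2-N5 drops to a single bond. The carbon-oxygen double bond of the acetyl group, the three methyl groups and the furan ring are drawn the same on both sides, and no atom enters or leaves, so the two structures are isomers.

New in the product is a nitrogen that holds both the acetyl group and the furan ring: N5 now bears C1, C2 and the ring carbon, and N6 now bears C2, through a double bond, and its methyl group.

Both barriers count from the reactant at its lowest located minimum, at B3LYP-D3(BJ)/def2-SVP, with geometries and harmonic frequencies of that level, as an ideal gas at 298.15 K and 1 atm; in this class one molecule passes through the saddle point. The Gibbs free energy of activation is the electronic barrier plus the changes in zero-point energy and thermal enthalpy, plus the entropy term, which is minus the temperature times the change in entropy. A correction of -1.9 kcal/mol leads from 30.9 kcal/mol in electronic energy to 29.0 kcal/mol in free energy. In the 59 reactions counted for this class the median correction is -1.3 kcal/mol, four in five from -2.1 kcal/mol to -0.5 kcal/mol; here it lies inside that range. Taking 1.3 kcal/mol off the electronic barrier of each of these reactions gave the one in free energy to within 0.8 kcal/mol in at least four cases in five: the margin to keep. 30.9 kcal/mol less 1.3 kcal/mol leaves 29.6 kcal/mol; computed: 29.0 kcal/mol; the gap, 0.6 kcal/mol, lies inside the margin.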